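How high is the barrier when this ketene meets this alkyne, and which number should I quote?

Let us begin with the drawing: `C[C:6](=[O:7])[CH:8]=[C:4]=[O:5].Clc1ccc([C:3]#[CH:10])cc1>>C[c:6]1[o:7][c:3](-c2ccc(Cl)cc2)[cH:10][c:4](=[O:5])[cH:8]1`. In the ketene, C6 carries a methyl group and a double bond to O7, and C6 is joined to C8, a carbon with one hydrogen. C8 is double-bonded to C4, and C4 is double-bonded to O5. In the alkyne, C3 carries the chlorophenyl group, C10 carries a hydrogen, and a triple bond joins the two. Two bonds form: O7-C3 and C4-C10. In the same step, O7-C6 drops to a single bond, C8-C4 drops to a single bond, C3-C10 drops to a double bond, and C6-C8 rises to a double bond. The product holds a six-membered ring with one oxygen in it.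

The step drawn here, read from left to right, is a [4+2] cycloaddition of an alpha-oxoketene with an alkyne to a 4H-pyran-4-one.

How high does the saddle point between these two ends stand? In which kind of energy do we count it, and from which starting point? What does each choice do to the number?

We need a convention before any number. What follows is electronic energy at ωB97M-V/def2-TZVP on geometries from B3LYP-D3(BJ)/def2-SVP in the gas phase wherever nothing else is named, with each barrier counted from the separated molecules. The calculation gives this step a barrier of 19.7 kcal/mol in electronic energy above the separated molecules at ωB97M-V/def2-TZVP//B3LYP-D3(BJ)/def2-SVP in the gas phase.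

Now we walk through the other kinds of energy. Zero-point energy is the first stop, with a barrier of 20.4 kcal/mol in electronic energy with zero-point energy above the separated molecules at ωB97M-V/def2-TZVP//B3LYP-D3(BJ)/def2-SVP in the gas phase. Enthalpy is the next stop, with a barrier of 20.1 kcal/mol in enthalpy above the separated molecules at ωB97M-V/def2-TZVP//B3LYP-D3(BJ)/def2-SVP in the gas phase. The free energy of activation is the difference in free energy between the transition state and the starting point of the count. With harmonic modes, the computed value is a barrier of 32.1 kcal/mol in free energy (harmonic, 1 atm) above the separated molecules at ωB97M-V/def2-TZVP//B3LYP-D3(BJ)/def2-SVP in the gas phase. The treatment of the low modes is the next choice, and here the calculation has a barrier of 33.5 kcal/mol in free energy (low modes after Grimme, 1 atm) above the separated molecules at ωB97M-V/def2-TZVP//B3LYP-D3(BJ)/def2-SVP in the gas phase. The standard state comes last on this walk. With harmonic modes, the computed value is a barrier of 30.2 kcal/mol in free energy (harmonic, 1 M) above the separated molecules at ωB97M-V/def2-TZVP//B3LYP-D3(BJ)/def2-SVP in the gas phase. With the low modes after Grimme, the step has a barrier of 31.6 kcal/mol in free energy (low modes after Grimme, 1 M) above the separated molecules at ωB97M-V/def2-TZVP//B3LYP-D3(BJ)/def2-SVP in the gas phase.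

Where does the count begin? So far it began at the separated molecules. The two partners also form a complex, and that minimum at the reactant end of the path is a starting point of its own. From there the calculation finds a barrier of 23.9 kcal/mol in electronic energy above the complex of the two partners at ωB97M-V/def2-TZVP//B3LYP-D3(BJ)/def2-SVP in the gas phase. The same zero in free energy carries a barrier of 25.4 kcal/mol in free energy (low modes after Grimme, 1 atm) above the complex of the two partners at ωB97M-V/def2-TZVP//B3LYP-D3(BJ)/def2-SVP in the gas phase. The geometry method has its own measure of the gap between the two zeros. Counted from the complex of the two partners the barrier in electronic energy at B3LYP-D3(BJ)/def2-SVP in the gas phase is 6.6 kcal/mol higher than counted from the separated molecules. One caution: in a basis of this size each partner borrows the other's basis functions once the two are close, which lowers the complex and the transition state by a few kcal/mol against the separated molecules (basis-set superposition).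

Where does the step lead? The step has a -57.4 kcal/mol reaction energy in electronic energy between the minima at the two ends of the path at B3LYP-D3(BJ)/def2-SVP in the gas phase. The same step has a -53.1 kcal/mol reaction energy in electronic energy between the minima at the two ends of the path at ωB97M-V/def2-TZVP//B3LYP-D3(BJ)/def2-SVP in the gas phase.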